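What sits on the reacting atoms, before anyone claims anything about them? The reaction as drawn is `[O:5]=[CH2:9].CN(C)[C:6](O)([OH:7])[CH2:2]C>>CN(C)[C:6](O)=[O:7].C[CH2:2][CH2:9][OH:5]`. C6 carries four groups: a dimethylamino group, a hydroxyl group that bears no label, the hydroxyl group made of O7 and H7, and an ethyl group joined through its methylene carbon C2. The partner is formaldehyde, a bare carbonyl group with C9 double-bonded to O5. Across the arrow, C2 sits on C9 and the former H7 sits on O5, in propanol. C6 keeps its dimethylamino group and its other hydroxyl group, and it is double-bonded to O7 in the carbamic acid. Two bonds form and two break: C9-C2 and O5-H7 form, C2-C6 and H7-O7 break. Alongside them C6-O7 rises to a double bond and C9-O5 drops to a single bond. The atoms O7, C6, C2, C9, O5 and H7 make up the ring of six atoms that the reacting atoms form at the transition state.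

What is the drawing unable to tell? It shows two ends, and it gives no height, no sequence and no place for the saddle point. On those four matters there are only expectations so far.

From the structures one would expect a hard step, because the migrating group is an unactivated ethyl carbon. The forecaster reasoned that the ethyl fragment would be the one group on C6 unable to help itself leave by lone-pair donation. The forecaster argued that an alkyl carbon would lack the easy overlap of a moving hydrogen. The forecaster reasoned that negative charge would build up on C2 as C2-C6 stretched. It expected the dimethylamino group to offer only partial help at C6. The forecaster thought the proton on O7 the most mobile part of the system, so it expected H7-O7 to change before C2-C6. The transition state was expected to be central. The path should run in one stage, with no intermediate along it.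

Each of these claims needs a number, and each number needs a convention. In what follows, the level is B3LYP-D3(BJ)/def2-SVP in the gas phase and the energies are given in electronic energy, unless something else is named; a barrier is counted from the complex of the two partners. The bond orders are of Wiberg's kind, in the IAO basis and the charges are IAO charges.

Which distances are worth watching? The two carbon-carbon contacts, C9-C2 and C2-C6, and the two contacts of H7, to O5 and to O7. 25% into the stretch of the path in which the bonds change, the electronic energy at B3LYP-D3(BJ)/def2-SVP in the gas phase stands at 46.2 kcal/mol above the complex of the two partners; C9-C2 is 2.45 Å long (bond order 0.10), O5-H7 is 1.55 Å long (0.14), C2-C6 is 2.02 Å long (0.68), H7-O7 is 0.99 Å long (0.72).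

Where, then, is the saddle point on this stretch? The transition state lies at 44% of the stretch of the path in which the bonds change. And how high does it stand? The calculation arrives at a 53.7 kcal/mol barrier in electronic energy above the complex of the two partners at B3LYP-D3(BJ)/def2-SVP in the gas phase. Beside it stands a 63.0 kcal/mol barrier in electronic energy above the complex of the two partners at ωB97M-V/def2-TZVP//B3LYP-D3(BJ)/def2-SVP in the gas phase. On the height of the barrier, the blind forecast of 45.0 kcal/mol for the barrier in electronic energy above the complex of the two partners at B3LYP-D3(BJ)/def2-SVP in the gas phase was 8.7 kcal/mol too low.

What of the bonds themselves at that saddle point? The breaking carbon-carbon bond is the one to check against the two contacts of the hydrogen. At the transition state, C2-C6 is further along than H7-O7, and at the transition state, C2-C6 is further along than O5-H7. The new carbon-carbon bond deserves the same check. At the transition state, C9-C2 is less advanced than C2-C6. The blind forecast that the transition state would be central does not hold: judged by how far the bond changes have come, the transition state is early.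

Do the bonds change together or one after the other? Each bond has its own mark on the stretch, and the carbon skeleton comes up for inspection ahead of the hydrogen. C2-C6 reaches half of its change at 39% of the stretch of the path in which the bonds change, and C9-C2 reaches half of its change at 53% of that stretch. Now the two bonds of H7. H7-O7 reaches half of its change at 57% of that stretch, and O5-H7 reaches half of its change at 57% of that stretch. Along the path H7-O7 and O5-H7 change together. Turning to the sequence: the blind forecast that H7-O7 would change before C2-C6 along the path has the numbers leaning against it: they put C2-C6 ahead, though not by enough on every measure for a firm call.

And the shape of the whole path, is there any stop along it? The forecast that the path would run in one stage holds: the path runs in one stage.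

One look remains: the same four distances past the saddle point. 75% into the stretch of the path in which the bonds change, the electronic energy at B3LYP-D3(BJ)/def2-SVP in the gas phase stands at 21.2 kcal/mol above the complex of the two partners; C9-C2 is 2.02 Å long (bond order 0.84), O5-H7 is 0.99 Å long (0.69), C2-C6 is 2.52 Å long (0.04), H7-O7 is 1.47 Å long (0.18). The point at 75% of that stretch is not the path's end: its energy stands 56.3 kcal/mol above the minimum at the product end of the path. The step has a -35.1 kcal/mol reaction energy in electronic energy between the minima at the two ends of the path at B3LYP-D3(BJ)/def2-SVP in the gas phase.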